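Two molecules meet here, and the groups beside the reacting atoms can be read directly from the drawings. The azide `CS(=O)(=O)[N:4]=[N+:2]=[N-:5]` carries a sulfonyl group, itself bearing a methyl group, on N4, the nitrogen at one end of the chain of three; N2 stands in the middle and N5 at the other end with no substituent. The alkyne `CC[C:6]#[CH:7]` has an ethyl group on C6 and a hydrogen on C7, the terminal carbon. Neither molecule is the same at its two ends, so two alignments are open.

One of them is the reaction as drawn, `CS(=O)(=O)[N:4]=[N+:2]=[N-:5].CC[C:6]#[CH:7]>>CC[c:6]1[n:4](S(C)(=O)=O)[n:2][n:5][cH:7]1`. In it two bonds form, N4-C6 and N5-C7, and a ring of five atoms closes with the sulfonyl group and the ethyl group on neighbouring ring atoms, giving `CC[c:6]1[cH:7][n:5][n:2][n:4]1S(C)(=O)=O`. This is the substituted carbon at substituted nitrogen path. The rival, the substituted carbon at terminal nitrogen path, joins the same two molecules the other way round: N4-C7 and N5-C6 form, and the product is `CC[c:6]1[cH:7][n:4](S(C)(=O)=O)[n:2][n:5]1`, with C6 bound to the unsubstituted N5.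

The forecaster reasoned that the sulfonyl group on N4 would draw electron density out of the azide and that the ethyl group on C6 would act as a weak donor. It reasoned that the occupied orbital of the alkyne should then meet the empty orbital of the azide. The forecaster argued that C7 should be the more nucleophilic alkyne carbon and that N5 should be the electrophilic end of the azide. Pairing C7 with N5 and C6 with N4 would then be the electronically matched alignment. The same alignment would put the ethyl group beside the sulfonyl group, and the forecaster judged that this penalty would weigh less than the electronic matching. The forecaster expected that the substituted carbon at substituted nitrogen path would have the lower barrier, and it guessed a gap between the two barriers as well.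

Unless something else is named, an energy here is an electronic energy at ωB97M-V/def2-TZVP on geometries from B3LYP-D3(BJ)/def2-SVP in the gas phase and a barrier is counted from the separated molecules. The blind forecast that the substituted carbon at substituted nitrogen path would have the lower barrier holds: the barrier in electronic energy above the separated molecules at ωB97M-V/def2-TZVP//B3LYP-D3(BJ)/def2-SVP in the gas phase on the substituted carbon at substituted nitrogen path, 18.5 kcal/mol, is lower than that on the substituted carbon at terminal nitrogen path, 19.8 kcal/mol. As for the size of the separation, the blind forecast of 1.5 kcal/mol for the gap by which the substituted carbon at substituted nitrogen path would lie below the other, both barriers taken in electronic energy above the separated molecules at ωB97M-V/def2-TZVP//B3LYP-D3(BJ)/def2-SVP in the gas phase, came out 0.2 kcal/mol too large, which counts as a hit. In the calculation, the substituted carbon at substituted nitrogen path is favoured over the substituted carbon at terminal nitrogen path, of the paths computed: the barrier in electronic energy above the separated molecules at ωB97M-V/def2-TZVP//B3LYP-D3(BJ)/def2-SVP in the gas phase of the substituted carbon at terminal nitrogen path lies 1.3 kcal/mol above that of the substituted carbon at substituted nitrogen path.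

What, then, distinguishes the two transition states? The charges are IAO charges and the bond orders are of Wiberg's kind, in the IAO basis, at B3LYP-D3(BJ)/def2-SVP. Both have the reacting atoms arranged in a ring of five atoms, and the question for each is how far its two new bonds have come. N4-C6 has covered 18% of the way to its product bond order at the transition state of the substituted carbon at substituted nitrogen path, and N5-C7 has covered 25% of the way to its product bond order. Turning to the rival path, N4-C7 has covered 22% of the way to its product bond order at the transition state of the substituted carbon at terminal nitrogen path, and N5-C6 has covered 23% of the way to its product bond order. At the transition state of the substituted carbon at terminal nitrogen path, N5-C6 and N4-C7 are about equally far along. Taking each path from end to end, the transition state is early in both paths.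

The charges come next. N4 bears the sulfonyl group on both paths, and the comparison there is direct: the charge on N4 at the transition state of the substituted carbon at terminal nitrogen path, -0.46 e, is more positive than that at the transition state of the substituted carbon at substituted nitrogen path, -0.49 e. At the unsubstituted end of the azide, the charge on N5 at the transition state of the substituted carbon at substituted nitrogen path, -0.10 e, and that at the transition state of the substituted carbon at terminal nitrogen path, -0.11 e, are about the same. The alkyne part of the structure shows C6 with a charge of 0.04 e at the transition state of the substituted carbon at substituted nitrogen path and C7 with a charge of -0.24 e. The alkyne part on the rival path shows C6 with a charge of -0.03 e at the transition state of the substituted carbon at terminal nitrogen path and C7 with a charge of -0.19 e.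

Away from the saddle points, the two products can be set side by side: the reaction energy in electronic energy between the separate, relaxed molecules of the two sides at ωB97M-V/def2-TZVP//B3LYP-D3(BJ)/def2-SVP in the gas phase on the substituted carbon at substituted nitrogen path, -66.2 kcal/mol, and that on the substituted carbon at terminal nitrogen path, -66.2 kcal/mol, are about the same. One further pair of barriers remains: the barrier in electronic energy above the separated molecules at B3LYP-D3(BJ)/def2-SVP in the gas phase on the substituted carbon at substituted nitrogen path, 12.1 kcal/mol, is lower than that on the substituted carbon at terminal nitrogen path, 13.9 kcal/mol.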